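Begin with the groups on the reacting atoms. Partner A is `CC(=O)[C:4]#[N+:2][O-:8]`, which bears N2, C4 and O8, and partner B is `[CH2:7]=[CH:6]C(=O)C(F)(F)F`, which bears C6 and C7. In partner A an acetyl group sits on C4, and C4, N2 and O8 stand in a row, with a formal positive charge on N2 and a formal negative charge on O8. In partner B a trifluoroacetyl group sits on C6, while C7 is a methylene end.

Which bonds have to change? C4-C6 forms and O8-C7 forms, so a ring closes. In the drawn product `CC(=O)C1=NOC[C@H]1C(=O)C(F)(F)F` that ring holds five atoms, with the acetyl group and the trifluoroacetyl group on neighbouring ring carbons.

What would one expect from the structures alone? The forecaster reasoned that both carbonyl groups make their partners poor in electrons, so that the barrier should lie somewhat above that of a plain pairing of this kind. It reasoned that the oxygen end is the nucleophilic end of its partner and that the methylene carbon should be the better acceptor. The forecaster expected the carbon-carbon bond to form more reluctantly, since both its carbons carry a substituent. The carbon-carbon distance should therefore be the longer one at the saddle point, and the oxygen-carbon bond was expected to be further along in bond order.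

How long are the two new bonds at the saddle point? The optimised structure has lengths of 2.25 Å for C4-C6 and 2.13 Å for O8-C7 at the transition state. On the carbon-carbon contact, the forecast of 2.35 Å for C4-C6 was 0.10 Å too long, which counts as a hit. The forecast of 2.15 Å for O8-C7 was 0.02 Å too long, which counts as a hit.

How far has each bond come? A word on definitions: the charges are IAO charges and the bond orders are of Wiberg's kind, in the IAO basis, at B3LYP-D3(BJ)/def2-SVP. On that scale C4-C6 has made 30% of its change in bond order at the transition state, and O8-C7 has made 33% of its change in bond order. As for the sequence, along the path O8-C7 and C4-C6 change together. Which of the two is further along? The blind forecast that O8-C7 would be further along than C4-C6 at the transition state does not hold: at the transition state, O8-C7 and C4-C6 are about equally far along.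

Where between the two ends does the saddle point lie? The transition state is early.

What does it cost to bend each partner into that shape? For the energies, what follows is electronic energy with zero-point energy at ωB97M-V/def2-TZVP on geometries from B3LYP-D3(BJ)/def2-SVP in the gas phase wherever nothing else is named, with each barrier counted from the complex of the two partners. In the calculation, the electronic distortion energy of partner B at B3LYP-D3(BJ)/def2-SVP in the gas phase, 5.4 kcal/mol, is smaller than that of partner A, 19.4 kcal/mol. Against this cost stands an electronic interaction energy of -19.6 kcal/mol between the two distorted partners at the transition state at B3LYP-D3(BJ)/def2-SVP in the gas phase.

How high is the barrier? The climb comes out as a barrier of 15.8 kcal/mol in electronic energy with zero-point energy above the complex of the two partners at ωB97M-V/def2-TZVP//B3LYP-D3(BJ)/def2-SVP in the gas phase. Set against that number, the blind forecast of 13.0 kcal/mol for the barrier in electronic energy with zero-point energy above the complex of the two partners at ωB97M-V/def2-TZVP//B3LYP-D3(BJ)/def2-SVP in the gas phase was 2.8 kcal/mol too low.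

Where does the step end? The ring closure finishes with a reaction energy in electronic energy with zero-point energy between the minima at the two ends of the path at ωB97M-V/def2-TZVP//B3LYP-D3(BJ)/def2-SVP in the gas phase that comes to -33.0 kcal/mol.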